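Start with the groups around the reacting atoms, as drawn: `C[N+:8](=[CH2:4])[CH-:1]/[CH:3]=[C:10](/F)[CH3:9]>>C[N:8]([CH3:4])/[CH:1]=[CH:3]\[C:10](F)=[CH2:9]`. On the left, C9 is a methyl group on C10, and C10 also bears the fluorine. C10 is double-bonded to C3, and C3 joins C1, the carbon with the formal negative charge. C1 sits on N8, the nitrogen with the formal positive charge, which also carries a methyl group of its own. N8 is double-bonded to C4, a methylene end.

Follow that chain from C9 through C10, C3, C1 and N8 to C4. H9 stands on one end of it and has to reach the other. What has to change? H9-C4 forms and H9-C9 breaks. Along the chain, C9-C10 rises to a double bond and C3-C1 rises to a double bond, while C10-C3 drops to a single bond and N8-C4 drops to a single bond.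

The step drawn here, read from left to right, is a [1,6] shift of hydrogen from a methyl group, cis to the dipole on the far carbon of the vinyl group, to the methylene end of a vinyl azomethine ylide, giving an N-methyl-1-aminodiene.

So how high is the barrier for this trip? From which point do you count it? And how far does the number move with the method and with the surroundings?

Energies are given in electronic energy at ωB97M-V/def2-TZVP//B3LYP-D3(BJ)/def2-SVP in the gas phase and a barrier is counted from the reactant at its lowest located minimum, unless something else is named. On that footing, the step has an 8.9 kcal/mol barrier in electronic energy above the reactant at its lowest located minimum at ωB97M-V/def2-TZVP//B3LYP-D3(BJ)/def2-SVP in the gas phase.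

Where else can the count begin? Your reactant is a single molecule, and the path itself starts from a minimum of its own. Counted from that point, the same saddle point carries a 6.2 kcal/mol barrier in electronic energy above the minimum at the reactant end of the path at ωB97M-V/def2-TZVP//B3LYP-D3(BJ)/def2-SVP in the gas phase.

Now keep the geometries as they are and change the method for the energy. The barrier in electronic energy above the reactant at its lowest located minimum in the gas phase, always with the saddle point and the minima on both sides as optimised at B3LYP-D3(BJ)/def2-SVP, comes to 6.5 kcal/mol at B3LYP-D3(BJ)/def2-SVP, 9.6 kcal/mol at M06-2X/def2-TZVP, 8.5 kcal/mol at ωB97X-D/def2-TZVP and 8.9 kcal/mol at ωB97M-V/def2-TZVP. What does each change amount to, against the method that made the geometries? Set against B3LYP-D3(BJ)/def2-SVP, M06-2X/def2-TZVP//B3LYP-D3(BJ)/def2-SVP raises the barrier, counted from the reactant at its lowest located minimum, by 3.1 kcal/mol; both barriers are in electronic energy in the gas phase. Alongside it, set against B3LYP-D3(BJ)/def2-SVP, ωB97X-D/def2-TZVP//B3LYP-D3(BJ)/def2-SVP raises the barrier, counted from the reactant at its lowest located minimum, by 2.0 kcal/mol; both barriers are in electronic energy in the gas phase.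

Last, the surroundings of the molecule. What happens when a continuum takes their place? Take the first solvent: the barrier, counted from the reactant at its lowest located minimum, moves by 0.8 kcal/mol on the way from the gas phase into a conductor-like polarizable continuum model of acetonitrile, at B3LYP-D3(BJ)/def2-SVP, in electronic energy: the two values count as about the same. Next, the barrier, counted from the reactant at its lowest located minimum, moves by 0.7 kcal/mol on the way from the gas phase into the SMD (solvation model based on density) continuum model of acetonitrile, at B3LYP-D3(BJ)/def2-SVP, in electronic energy: the two values count as about the same. Turn to the other solvent, and the barrier, counted from the reactant at its lowest located minimum, moves by 0.5 kcal/mol on the way from the gas phase into a conductor-like polarizable continuum model of toluene, at B3LYP-D3(BJ)/def2-SVP, in electronic energy: the two values count as about the same. And then, the barrier, counted from the reactant at its lowest located minimum, moves by 0.2 kcal/mol on the way from the gas phase into the SMD (solvation model based on density) continuum model of toluene, at B3LYP-D3(BJ)/def2-SVP, in electronic energy: the two values count as about the same.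

And where does the step lead? It ends at the aminodiene `C=C(F)/C=C\N(C)C`. The step has a -27.1 kcal/mol reaction energy in electronic energy between the minima at the two ends of the path at ωB97M-V/def2-TZVP//B3LYP-D3(BJ)/def2-SVP in the gas phase. It also has a -23.2 kcal/mol reaction energy in electronic energy between the minima at the two ends of the path at B3LYP-D3(BJ)/def2-SVP in the gas phase.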